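Which bonds have to be made and which broken, label by label, in `CC(=O)[N-:9]/[N+:5](C)=[N:4]/C.COC[CH:2]=[CH2:1]>>COC[C@H:2]1[N:4](C)[N:5](C)[N:9](C(C)=O)[CH2:1]1`? As drawn, from left to right, this step is a 1,3-dipolar cycloaddition of an azimine to an alkene. Start with the azimine, `C/[N:4]=[N+:5](\C)[N-:9]C(C)=O`. What sits on its three nitrogens? N9 carries the acetyl group and the formal negative charge, N5 in the middle carries a methyl group and the formal positive charge, and N4 carries a methyl group and is double-bonded to N5. Now the alkene, `[CH2:1]=[CH:2]COC`: C1 is a methylene end, and C2 carries one hydrogen and the methoxymethyl group. What do you have to make? Two bonds form: N4-C2 joins one end of the azimine to the alkene carbon with the methoxymethyl group, and N9-C1 joins the acetyl-bearing end to the methylene end. And what is broken? Of the double bonds you have drawn, N4-N5 drops to a single bond and C2-C1 drops to a single bond. What do you get? The product, `COC[C@@H:2]1[CH2:1][N:9](C(C)=O)[N:5](C)[N:4]1C`, holds a new five-membered ring of three nitrogens and two carbons, both formal charges are gone, and C2 is now a stereocentre. One level throughout, B3LYP-D3(BJ)/def2-SVP, geometries and harmonic frequencies included; 298.15 K, ideal gases at 1 atm each; in this class two molecules meet at the saddle point; each barrier is taken from the separated molecules. A free energy of activation holds more than the electronic barrier: the changes in zero-point energy and thermal enthalpy, and the entropy change times minus the temperature. +16.6 kcal/mol: that is the correction of this step, whose barrier is 3.3 kcal/mol in electronic energy and 19.9 kcal/mol in free energy. The entropy term alone comes to +15.4 kcal/mol: at the saddle point two molecules move as one unit, and free motion has turned into vibration. 198 steps counted for the class: a median correction of +15.4 kcal/mol, four in five between +14.1 kcal/mol and +16.4 kcal/mol; this step's correction lies over that range. A margin of 1.3 kcal/mol around the electronic barrier plus 15.4 kcal/mol took in at least four in five of these steps: keep it for a further step. Here: 18.7 kcal/mol by the sum, 19.9 kcal/mol by the calculation: 1.2 kcal/mol apart, inside the margin; the margin is the longer of that range's two sides from the median, so a step beyond the end nearer the median can still lie inside it. B3LYP-D3(BJ)/def2-SVP puts this step's electronic barrier too low: on the same geometries ωB97M-V/def2-TZVP gives 11.5 kcal/mol.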